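How high is the barrier when the isopropyl radical meets the substrate? The step reads `C(C=O)[C@@H]1[C@@]2([C@H](C(C)(CCC2)C)CC([C:4]1=[CH2:5])=O)C.C[CH:3]C>>C(C[C@H]1[C:4](C(C[C@H]2C(C)(C)CCC[C@]12C)=O)[CH2:5][CH:3](C)C)=O`. The drawing shows an addition of a carbon radical to the unsubstituted end of an alkene that bears a carbonyl group. Which groups flank the reacting atoms? In the substrate, C4 and C5 share a double bond. C5 is the terminal methylene carbon and carries two hydrogens, while C4 is a ring atom bonded to the ketone carbon and to the ring carbon that bears the side chain with the aldehyde group. C3 is the radical carbon of the partner; it carries one hydrogen and two methyl groups. One bond forms, C5-C3, and no drawn bond breaks. C5-C4 becomes a single bond, and in the product as drawn the unpaired electron stands on C4, next to the ketone carbon. How long is the forming bond at the transition state, and how long is the former double bond there? The reactant has C5-C4 of length 1.33 Å at the start of the path. The transition state shows C5-C3 at 2.40 Å at the saddle point, beside C5-C4 of length 1.35 Å in the transition state. The product has C5-C3 at 1.55 Å at the product end, beside C5-C4 measuring 1.49 Å at the product end of the path. Now the energies of the step: counting starts at the complex of the two partners, with gas-phase electronic energy. OrbMol v2 (a neural network potential) gave the geometries and energies. The computation gives a 4.2 kcal/mol barrier for this step. And where does the step finish? This step carries a -30.4 kcal/mol reaction energy from one end of the path to the other. The barrier starts from a single arrangement and conformer of the partners, and a lower one is not ruled out. The potential approximates ωB97M-V/def2-TZVPD.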